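Two bonds are at stake in `O=[S:9]1(=O)[CH2:4][C:2](C(F)F)=[CH:1][C@@H:5]1c1ccccc1>>O=[S:9]=O.FC(F)[C:2](=[CH2:4])/[CH:1]=[CH:5]/c1ccccc1`: C4-S9 and C5-S9, and both break. The drawn structures also relocate the double bond of the ring: C4-C2 rises to a double bond, C1-C5 rises to a double bond, and C2-C1 drops to a single bond. The step drawn here, read from left to right, is a cheletropic loss of sulfur dioxide from a 3-sulfolene to a diene. The reactant carries a five-membered ring of one sulfur atom and four carbon atoms. The difluoromethyl group stands on C2, the phenyl group stands on C5, and the sulfur atom leaves with both of its oxygen atoms.

How high is the saddle point on the way from the ring to the open chain and sulfur dioxide? How far does that figure move from one kind of energy to the next, and how far from one level to the next? Where does the step end, measured from its start?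

The height needs a convention, and what follows is electronic energy at ωB97M-V/def2-TZVP on geometries from B3LYP-D3(BJ)/def2-SVP in the gas phase wherever nothing else is named, with each barrier counted from the reactant at its lowest located minimum. The saddle point presents a 29.2 kcal/mol barrier in electronic energy above the reactant at its lowest located minimum at ωB97M-V/def2-TZVP//B3LYP-D3(BJ)/def2-SVP in the gas phase.

Now the kinds of energy, one at a time. With the zero-point term included, the calculation has a 27.6 kcal/mol barrier in electronic energy with zero-point energy above the reactant at its lowest located minimum at ωB97M-V/def2-TZVP//B3LYP-D3(BJ)/def2-SVP in the gas phase. As enthalpy, the step shows a 27.8 kcal/mol barrier in enthalpy above the reactant at its lowest located minimum at ωB97M-V/def2-TZVP//B3LYP-D3(BJ)/def2-SVP in the gas phase. Free energy brings a 26.8 kcal/mol barrier in free energy (harmonic, 1 atm) above the reactant at its lowest located minimum at ωB97M-V/def2-TZVP//B3LYP-D3(BJ)/def2-SVP in the gas phase. Treating the low modes separately brings a 27.1 kcal/mol barrier in free energy (low modes after Grimme, 1 atm) above the reactant at its lowest located minimum at ωB97M-V/def2-TZVP//B3LYP-D3(BJ)/def2-SVP in the gas phase. The standard state of a free energy for dissolved species is the reference concentration at which each species is counted, in place of the reference pressure used for a gas. Referred to that concentration, the step shows a 26.8 kcal/mol barrier in free energy (harmonic, 1 M) above the reactant at its lowest located minimum at ωB97M-V/def2-TZVP//B3LYP-D3(BJ)/def2-SVP in the gas phase. The low-mode treatment on that footing yields a 27.1 kcal/mol barrier in free energy (low modes after Grimme, 1 M) above the reactant at its lowest located minimum at ωB97M-V/def2-TZVP//B3LYP-D3(BJ)/def2-SVP in the gas phase.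

The same passage between kinds of energy can be taken at the level that produced the geometries. There, going from electronic energy to electronic energy with zero-point energy at B3LYP-D3(BJ)/def2-SVP in the gas phase lowers the barrier, counted from the reactant at its lowest located minimum, by 1.7 kcal/mol, and going from electronic energy to enthalpy at B3LYP-D3(BJ)/def2-SVP in the gas phase lowers the barrier, counted from the reactant at its lowest located minimum, by 1.4 kcal/mol. For the harmonic treatment, going from electronic energy to free energy (harmonic, 1 atm) at B3LYP-D3(BJ)/def2-SVP in the gas phase lowers the barrier, counted from the reactant at its lowest located minimum, by 2.4 kcal/mol, and going from electronic energy to free energy (harmonic, 1 M) at B3LYP-D3(BJ)/def2-SVP in the gas phase lowers the barrier, counted from the reactant at its lowest located minimum, by 2.4 kcal/mol. For the low modes, going from electronic energy to free energy (low modes after Grimme, 1 atm) at B3LYP-D3(BJ)/def2-SVP in the gas phase lowers the barrier, counted from the reactant at its lowest located minimum, by 2.2 kcal/mol, and going from electronic energy to free energy (low modes after Grimme, 1 M) at B3LYP-D3(BJ)/def2-SVP in the gas phase lowers the barrier, counted from the reactant at its lowest located minimum, by 2.2 kcal/mol.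

What happens when the structures stay and the method changes? Keeping the structures of the saddle point and of the minima on both sides as B3LYP-D3(BJ)/def2-SVP gave them, the barrier in electronic energy above the reactant at its lowest located minimum in the gas phase is 15.3 kcal/mol at B3LYP-D3(BJ)/def2-SVP, 15.8 kcal/mol at B3LYP/6-31G(d), 25.2 kcal/mol at M06-2X/6-31G(d), 24.4 kcal/mol at ωB97X-D/def2-SVP and 29.2 kcal/mol at ωB97M-V/def2-TZVP. Taken one at a time, in electronic energy in the gas phase, the change from B3LYP-D3(BJ)/def2-SVP to B3LYP/6-31G(d)//B3LYP-D3(BJ)/def2-SVP moves the barrier, counted from the reactant at its lowest located minimum, by 0.4 kcal/mol, which counts as about the same. For the next method, in electronic energy in the gas phase, the change from B3LYP-D3(BJ)/def2-SVP to M06-2X/6-31G(d)//B3LYP-D3(BJ)/def2-SVP raises the barrier, counted from the reactant at its lowest located minimum, by 9.8 kcal/mol. For the remaining one on the same basis of comparison, in electronic energy in the gas phase, the change from B3LYP-D3(BJ)/def2-SVP to ωB97X-D/def2-SVP//B3LYP-D3(BJ)/def2-SVP raises the barrier, counted from the reactant at its lowest located minimum, by 9.1 kcal/mol.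

Where does the step lead? The step has an 11.6 kcal/mol reaction energy in electronic energy between the minima at the two ends of the path at ωB97M-V/def2-TZVP//B3LYP-D3(BJ)/def2-SVP in the gas phase. The calculation also yields a -2.3 kcal/mol reaction energy in electronic energy between the minima at the two ends of the path at B3LYP-D3(BJ)/def2-SVP in the gas phase.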